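`O=c1o[cH:2][cH:6][cH:8][c:7]1F.OC[C:9]#[CH:3]>>O=C1O[C@H:2]2[CH:6]=[CH:8][C@:7]1(F)[C:9](CO)=[CH:3]2`

`O=c1o[cH:2][cH:6][cH:8][c:7]1F.[CH:9]#[CH:3]>>O=C1O[C@H:2]2[CH:6]=[CH:8][C@:7]1(F)[CH:9]=[CH:3]2`

As drawn, from left to right, either reaction is a Diels-Alder reaction of a 2-pyrone with an alkyne. The hydroxymethyl member and the hydrogen member share the same diene partner, a fluorinated pyrone: a six-membered ring of five carbons and one oxygen, with a carbonyl group in the ring. The ring oxygen is bonded to C2, and the carbonyl carbon to C7, which carries the fluorine; C2, C6, C8 and C7 make up the diene chain. The other partner in each reaction is a terminal alkyne, with C9 triple-bonded to C3 and a hydrogen on C3. In both members two bonds form, C7-C9 and C2-C3, and no bond breaks. C7-C8 and C6-C2 each drop to a single bond, C8-C6 rises to a double bond, and C9-C3 is drawn triple in the alkyne and double in the product. The one group that changes stands on C9: the hydroxymethyl member carries a hydroxymethyl group there, and the hydrogen member a hydrogen. That group therefore sits directly on an atom that gains a bond, and C7 with its fluorine becomes the neighbour of C9. Each product is a bicyclic lactone with C2 and C7 as bridgeheads, linked by three bridges: the ring oxygen with the carbonyl carbon, C6 with C8, and C3 with C9.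

The barriers are told in electronic energy, in the gas phase; the zero of both barriers is the separated molecules; two barriers that lie 1.0 kcal/mol or less apart count as too close to call; the geometries come from B3LYP-D3(BJ)/def2-SVP for both levels. At B3LYP-D3(BJ)/def2-SVP one finds a barrier of 14.9 kcal/mol for the hydroxymethyl member and of 17.4 kcal/mol for the hydrogen member, a gap of 2.5 kcal/mol with the hydroxymethyl member as the lower. At ωB97M-V/def2-TZVP, the hydroxymethyl member has a barrier of 19.7 kcal/mol and the hydrogen member one of 21.3 kcal/mol; between the two lies a gap of 1.6 kcal/mol, the hydroxymethyl member being the lower. The change from B3LYP-D3(BJ)/def2-SVP to ωB97M-V/def2-TZVP moves the hydroxymethyl member's barrier by +4.8 kcal/mol and the hydrogen member's by +3.9 kcal/mol: the gap (the hydrogen member's barrier less the hydroxymethyl member's) goes from +2.5 kcal/mol to +1.6 kcal/mol and so moves by 0.9 kcal/mol. Among 533 counted pairs that 315 reactions of the class form, a single barrier moves by a median of 4.6 kcal/mol, the gap of a pair by a median of 0.6 kcal/mol, signs left aside; eight of ten gaps keep within 1.4 kcal/mol; among the 344 pairs with a called gap at B3LYP-D3(BJ)/def2-SVP the order is the same at ωB97M-V/def2-TZVP for 251, the other way round for 14 and too close to call for 79; the count holds this pair too. For a further pair of this class, what the gap is at B3LYP-D3(BJ)/def2-SVP serves as the estimate at ωB97M-V/def2-TZVP, and 1.4 kcal/mol is what eight of ten keep within; a single barrier is another matter: its median move, 4.6 kcal/mol, is at least twice the gap's, 0.6 kcal/mol; none of these numbers says how accurate either level is. This pair's gap moves by 0.9 kcal/mol, within the 1.4 kcal/mol that eight of ten keep; and the order stands: the lower barrier is the hydroxymethyl member's at B3LYP-D3(BJ)/def2-SVP and at ωB97M-V/def2-TZVP.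

How often such an estimate holds was counted on some computed cases of the class; for further cases it may hold less often.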